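On the pyridine ring of `[N-:8]=[N+:2]=[N:5][c:3]1cccc(-c2ccncc2)[n:1]1`, both positions flanking the ring nitrogen N1 carry a group. C3, on one side, bears the azide group through N5. The ring carbon on the other side of N1 bears a second pyridine ring, joined through the carbon opposite that ring's own nitrogen. The remaining three positions of the first ring are carbons with one hydrogen each. The azide group is a chain of three nitrogens: N5 sits on C3, N2 stands in the middle with a formal plus charge, and N8 stands at the end with a formal minus charge. N1 and C3 are direct neighbours in the ring, so the end of the chain and the ring nitrogen are the two atoms that can join.

In this step, the new N1-N8 bond forms and C3-N5 gains double-bond character. As drawn, no bond breaks, no hydrogen moves and nothing leaves the molecule. The product, `c1cc(-c2ccncc2)n2nnnc2c1`, holds the same atoms as the reactant and shows no formal charges.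

The product has a new five-membered ring of four nitrogens and one carbon, fused to the old six-membered ring. The two rings share N1 and C3. The azide group is gone as a chain: its three nitrogens are now ring members, running N5, N2, N8 from C3 round to N1. N1 is bonded to C3, to N8 and to the carbon bearing the second pyridine ring. That ring stays on the same carbon, with its own nitrogen untouched, and stands one bond away from the ring-junction atom N1. The three carbons with hydrogens stay as they were.

40 reactions that we have computed ourselves make up a card of this reaction's class: each, as drawn, an azide-tetrazole ring closure, each with a path that joins its two ends; all of them start from a 2-azidopyridine with a group at position 6. The level is ωB97M-V/def2-TZVP//B3LYP-D3(BJ)/def2-SVP in the gas phase, the energies are electronic, and a barrier counts from the minimum at the reactant end of the path. Eight of ten barriers of the card lie between 19.6 kcal/mol and 22.3 kcal/mol; the median is 20.2 kcal/mol. The card's test on itself: each member is left out in turn and given the median of the others; the mean absolute error is 0.9 kcal/mol, and 88% of the estimates lie within two kcal/mol. The card's estimate for this reaction, made without it, comes to 20.2 kcal/mol. Calculated, the barrier is 20.2 kcal/mol. That lies inside the span of the card's middle eight tenths. The estimate came out exactly right, to the tenth; the card's mean error is 0.9 kcal/mol. At the saddle point, for N1-N8 eight of ten of the card's reactions have 1.89 Å to 1.98 Å, the card estimates 1.96 Å, and the calculation gives 1.96 Å. The saddle point is early, judged by how far the bond changes have come.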